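The ring of atoms in which the bonds change is assembled from two molecules, drawn with labels on the reacting atoms: `Cl[C:8]([CH:3]=[CH2:9])=[CH2:4].c1cc(C[CH:2]=[O:1])co1>>Cl[C:8]1=[CH:3][CH2:9][C@@H:2](Cc2ccoc2)[O:1][CH2:4]1`. At the saddle point the reacting atoms C9, C3, C8, C4, O1 and C2 form a ring of six atoms, and the transition state is exo. In the diene `[CH2:9]=[CH:3][C:8](=[CH2:4])Cl`, C4 and C9 are the two terminal methylene carbons, and C8 carries the chlorine. In the aldehyde `[O:1]=[CH:2]Cc1ccoc1`, the carbonyl carbon C2 carries a methylene group joined to a furan ring, and O1 is the carbonyl oxygen. Two bonds form, C9-C2 and C4-O1. C3-C8 rises to a double bond, while C9-C3, C8-C4 and C2-O1 each drop to a single bond. As drawn, from left to right, this step is a hetero-Diels-Alder reaction of a diene with a heterodienophile.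

The saddle point and the minima on both sides were optimised at B3LYP-D3(BJ)/def2-SVP in gas phase, and every other level named below is a single point on those structures. How high is the barrier to this step? What energy separates the two sides? How far do these numbers differ from level to level? Energies are given in electronic energy at B3LYP-D3(BJ)/def2-SVP in the gas phase and a barrier is counted from the separated molecules, unless something else is named. The climb to the saddle point comes out as a 21.5 kcal/mol barrier above the separated molecules, in electronic energy at B3LYP-D3(BJ)/def2-SVP in the gas phase. Between the two sides, the calculation places a reaction energy of -28.5 kcal/mol between the separate, relaxed molecules of the two sides, in electronic energy at B3LYP-D3(BJ)/def2-SVP in the gas phase.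

The first set of single points yields a 28.0 kcal/mol barrier above the separated molecules, in electronic energy at B3LYP/6-31G(d)//B3LYP-D3(BJ)/def2-SVP in the gas phase. With B3LYP-D3(BJ)/def2-SVP as the reference, B3LYP/6-31G(d)//B3LYP-D3(BJ)/def2-SVP gives a barrier, counted from the separated molecules, that is 6.5 kcal/mol higher, in electronic energy in the gas phase. For the two sides, the same single points yield a reaction energy of -22.8 kcal/mol between the separate, relaxed molecules of the two sides, in electronic energy at B3LYP/6-31G(d)//B3LYP-D3(BJ)/def2-SVP in the gas phase.

On the same structures, the climb comes out as a 26.7 kcal/mol barrier above the separated molecules, in electronic energy at ωB97M-V/def2-TZVP//B3LYP-D3(BJ)/def2-SVP in the gas phase. With B3LYP-D3(BJ)/def2-SVP as the reference, ωB97M-V/def2-TZVP//B3LYP-D3(BJ)/def2-SVP gives a barrier, counted from the separated molecules, that is 5.2 kcal/mol higher, in electronic energy in the gas phase. The two sides are then separated by a reaction energy of -29.2 kcal/mol between the separate, relaxed molecules of the two sides, in electronic energy at ωB97M-V/def2-TZVP//B3LYP-D3(BJ)/def2-SVP in the gas phase.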